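The fluoro member: `C[C:9]1=[C:5](F)[C@H:1]2CC[C@@H:3]1[C:7]2=[O:8]>>C[C:9]1=[CH:3]CC[CH:1]=[C:5]1F.[C-:7]#[O+:8]`

The phenyl member: `C[C:9]1=[C:5](c2ccccc2)[C@@H:1]2CC[C@H:3]1[C:7]2=[O:8]>>C[C:9]1=[CH:3]CC[CH:1]=[C:5]1c1ccccc1.[C-:7]#[O+:8]`

Taken from left to right as drawn, each of the two reactions is a cheletropic loss of carbon monoxide from a cyclic ketone to a diene.

One thing differs between the two starting ketones: C5 carries a fluorine atom in the fluoro member and a phenyl ring in the phenyl member. On the left-hand side of each reaction stands a single bridged molecule. Its six-membered carbon ring runs C1, C5, C9, C3 and on through two methylene carbons back to C1, and the carbonyl carbon C7 spans that ring as a one-atom bridge between C1 and C3. On the right-hand side stand two separate molecules: a six-membered ring with two carbon-carbon double bonds, and carbon monoxide, made up of C7 and O8. The bond changes are the same in both members. C1-C7 breaks and C3-C7 breaks, which cuts C7 off from the ring. C1-C5 rises to a double bond. C9-C3 rises to a double bond. C5-C9 drops to a single bond. C7-O8 rises to a triple bond. The changed group sits directly on C5 on both sides, and C5 is itself an atom whose bonds change. C5 also stands next to C1, one end of the broken C1-C7. On the left the group is on a carbon double-bonded to C9; on the right it is on a carbon double-bonded to C1.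

What is compared throughout is the electronic reaction energy at B3LYP-D3(BJ)/def2-SVP; reactants and products keep their gas-phase structures, and the solvent model is applied to these in a single-point calculation; lower means more negative or less positive, and a lower member is named only where the two differ by more than 1.0 kcal/mol; one definition serves both members: right-hand side less left-hand side, taken between the separate, relaxed molecules of the two sides.

In the gas phase the reaction energy of the fluoro member is 9.0 kcal/mol and that of the phenyl member 14.2 kcal/mol: a difference of 5.2 kcal/mol, and the fluoro member lies lower.

In a conductor-like polarizable continuum model of toluene, 10.0 kcal/mol is computed as the reaction energy of the fluoro member, 15.5 kcal/mol as that of the phenyl member: the fluoro member is lower in reaction energy by 5.5 kcal/mol.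

Subtracting the fluoro member's reaction energy from the phenyl member's gives the energy of a formal exchange: the phenyl member's reaction forwards, the fluoro member's backwards.

Putting the conductor-like model of toluene in place of the gas phase shifts the fluoro member's reaction energy by +1.0 kcal/mol and the phenyl member's by +1.3 kcal/mol; with its sign, the difference is +5.2 kcal/mol before and +5.5 kcal/mol after the change, 0.3 kcal/mol apart.

For 320 counted pairs from 264 reactions of the class, by size, reaction energies shift by 1.3 kcal/mol in the median and differences change by 0.2 kcal/mol; eight in ten differences change by no more than 0.4 kcal/mol; 192 pairs can be ranked in the gas phase, and in the conductor-like model of toluene the ranking is unchanged in 178, reversed in none and lost, as too close, in 14; the pairs counted for the class include this pair.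

For one more pair from the class, no correction is applied: the difference in the gas phase is taken over in the conductor-like model of toluene, and eight times out of ten that misses by 0.4 kcal/mol or less; the ranking is kept in 178 of 192 ranked pairs; a difference changes by 0.2 kcal/mol in the median, a reaction energy on its own shifts by 1.3 kcal/mol: at least twice as much; the 0.4 kcal/mol reflects how the differences scatter, not how accurate the continuum model is.

In this pair the difference changes by 0.3 kcal/mol, within the rule's 0.4 kcal/mol; the fluoro member stays the lower member, in the gas phase and in the conductor-like model of toluene.

How often such an estimate holds was counted on some computed cases of the class; for further cases it may hold less often.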